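`COc1ccc(-c2c[n:1][c:2]([NH:5][C:6]([CH2:4]Cc3ccccc3)=[O:7])n2C)cc1`

C6-N5 is the bond I watch. I draw the molecule and look at it: `COc1ccc(-c2c[n:1][c:2]([NH:5][C:6]([CH2:4]Cc3ccccc3)=[O:7])n2C)cc1`. What happens here is a rotation around the carbon-nitrogen bond in an N-aryl amide. I go round the bond atom by atom. C6 carries the carbonyl oxygen O7 and the methylene carbon C4. From C4 the chain runs through a further methylene to a phenyl ring. N5 carries H5 and the ring carbon C2. C2 sits in an imidazole ring, between the ring nitrogen N1 and a ring nitrogen that bears a methyl group. Beside that methylated nitrogen, the ring carries a phenyl group with a methoxy group at its far end. I treat the imidazole as the aryl group on N5, and the outer rings as passengers. Both geometries and energies were taken from OrbMol v2, a neural network potential.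

The drawing gives me connections and leaves the shape open. I put my questions down. Which atom faces O7 at each stage of the turn? Does C6-N5 stretch at the top of the climb, and does C6-O7 answer? Does N5 stay flat or fold? Does the imidazole ring hold still while the amide turns? How tall is the barrier, and do the end points sit level?

I take the faces of the amide first. H5 and C2 trade places: H5 is on the side of O7 at the start, C2 at the end. I follow that exchange through the torsions. At the start the torsion O7-C6-N5-H5 is about -10°, at the saddle point 72°, at the end about -170°. The torsion O7-C6-N5-C2 goes from about 180° at the start to -57° at the transition state and to about -5° at the end. At the saddle point H5 and C2 straddle the carbonyl plane and lean toward O7. Now I go to the bonds that touch C6. At the start C6-N5 is 1.37 Å, at the saddle point 1.46 Å, at the end 1.37 Å. At the start C6-O7 is 1.21 Å, at the transition state 1.20 Å, at the end 1.21 Å. C6-C4 reads 1.50 Å at the saddle point, against 1.52 Å at the start and 1.51 Å at the end. Then I look at N5 itself, with its bonds to H5, C2 and C6. The sum of the three bond angles at N5 reads about 340° at the saddle point, against 360° at the start and 358° at the end. Last comes the imidazole ring, hanging from N5 by the bond to C2. A turn about C2-N5 comes with the motion. I track the plane of the ring against the plane of the amide. At the saddle point the tilt about C2-N5, counted from flat, comes to about 50°; it is about 90° at the start and about 65° at the end. OrbMol v2 was built to copy ωB97M-V with def2-TZVPD. That settles the shape, and I turn to the energies. The measure is gas-phase electronic energy, from the first minimum. I read a climb of 19.4 kcal/mol to the saddle point. A single initial conformer stands behind the barrier. The ledger also holds 18.0 kcal/mol for the reverse step. The end lies 1.4 kcal/mol above the start. Only one of the two paths over the top was computed.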